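Take a look at the reaction as drawn: `C=[C:2]1[O:4][C:6](=O)[C@@:8]1(C)C(OC)OC>>C=[C:2]=[O:4].COC(OC)[C:8](C)=[C:6]=O`. As drawn, from left to right, this step is a [2+2] cycloreversion of a 4-alkylidene beta-lactone to two ketenes.

What sits on the reacting atoms? C2 carries an exocyclic methylene group, and C6 carries a carbonyl oxygen. C8 bears a methyl group and a carbon with two methoxy groups and one hydrogen, and you can see from the drawing that C8 is a stereocentre. O4 is the ring oxygen, bonded to C2 and C6. The reactant holds one four-membered ring.

Which bonds have to go? C8-C2 breaks and C6-O4 breaks, and the ring comes apart into two molecules. What becomes of the links between the atoms that remain paired? O4-C2 rises to a double bond, and C8-C6 rises to a double bond.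

What do you have on the right? One product is ketene itself, with the methylene group on C2 and O4 as its oxygen. The other is a ketene whose C8 end carries the methyl group and the carbon with the two methoxy groups, with the carbonyl oxygen on C6.

As its zero a barrier has the reactant at its lowest located minimum; a solvent model enters by single points alone, on the geometries optimised in the gas phase; the level is B3LYP-D3(BJ)/def2-SVP throughout, and the kind of energy is electronic. For this step a barrier of 48.5 kcal/mol in the gas phase stands beside one of 45.8 kcal/mol in a conductor-like polarizable continuum model of toluene, and the shift is -2.7 kcal/mol. With 55 steps of this class counted, the median shift of the barrier is -2.5 kcal/mol; eight of ten lie between -3.6 kcal/mol and -1.5 kcal/mol; this step is one of the counted; it lies within that span. Should a further step of the class come up, the barrier in the gas phase less 2.5 kcal/mol serves as the estimate of the one in the conductor-like model of toluene; that estimate has a margin of 1.1 kcal/mol, the farthest that the span runs from its median; the margin takes up the spread of the shift: how near a continuum model comes to a real solvent is another matter. With this step's own numbers the rule reads 48.5 kcal/mol less 2.5 kcal/mol, or 46.0 kcal/mol; the barrier computed in the conductor-like model of toluene is 45.8 kcal/mol, a distance of 0.2 kcal/mol, inside the margin; with nothing taken off the gap would be 2.7 kcal/mol.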